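`NC(=O)c1ccc(NC(=O)C[S:5][c:7]2nc3cnc(Cl)[n:6][c:10]3[n:1]2-[c:3]2[cH:2]ccc3ccc[cH:9][c:8]32)c(Cl)c1`

Start with the rings. The core is purine-type: an imidazole ring fused to a pyrimidine ring, and C10 is one of the fusion carbons. The pyrimidine ring holds N6, bonded to C10, and a chlorine sits on the next carbon along. N1, in the imidazole ring, lies between C7 and C10 and carries a naphthalene through C3. S5 leads through a methylene and an amide carbonyl to an amide nitrogen on a benzene ring, and that ring holds a chlorine and a primary carboxamide. The tail stays a passenger in these notes. Here it is: `NC(=O)c1ccc(NC(=O)C[S:5][c:7]2nc3cnc(Cl)[n:6][c:10]3[n:1]2-[c:3]2[cH:2]ccc3ccc[cH:9][c:8]32)c(Cl)c1`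

The moving part is N1-C3: the naphthalene swings about that single bond against the core, and the drawing is alike at both ends. The step is a biaryl-type turn through the plane. Next to the axis, C10 belongs to a fused ring, C7 bears a sulfur substituent, C8 belongs to a fused ring and C2 bears a hydrogen.

The drawing leaves things open. Which neighbours meet as the naphthalene goes through? How far do the ring systems come toward one plane? Which atoms get tight against each other on each flank? Does the axis bond give, and does the angle N1-C3-C8 open? And how much energy does the passage cost?

Shape first. At the saddle point C10 faces C2 and C7 faces C8. The angle between the two ring planes goes from about 65° before the turn to 23° at the saddle point and to about 60° after the turn. The torsion angle C10-N1-C3-C8 measures 154° at the saddle point.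

Now find the hydrogens: H2 sits on C2, and H9 sits on the carbon bonded to C8, in the other naphthalene ring. S5 is bonded to C7, which gives each flank its pair of atoms. N6···H2 closes to 2.16 Å at the saddle point. S5···H9 at 2.22 Å is the closest contact on its side at the saddle point.

Then the axis itself. N1-C3 goes from 1.43 Å before the turn to 1.46 Å at the saddle point and to 1.43 Å after the turn. The angle N1-C3-C8 goes from 119° before the turn to 126° at the saddle point and to 120° after the turn.

On to the energies. Energies are electronic, for the gas phase, and a barrier counts from the starting minimum; a free energy is named as such. No DFT was run here: OrbMol v2 is a neural network potential fitted to ωB97M-V/def2-TZVPD data; only one starting conformer was followed. The turn crosses a saddle point 26.4 kcal/mol above the start in electronic energy, and the same crossing costs 27.4 kcal/mol as a free energy of activation (298 K, low modes after Grimme). Start and end differ by 0.1 kcal/mol in electronic energy and count as level. In free energy the end lies at 0.3 kcal/mol against the start. Only this passage was computed, not the one that brings C10 past C8.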